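`C[c:8]1[n:11][n:2][cH:9][n:6][n:5]1.CC(=O)N(C)[C:3](C)=[CH2:1]>>CC(=O)N(C)[C@:3]1(C)[C@@:8]2(C)[N:11]=[N:2][C@H:9]([N:6]=[N:5]2)[CH2:1]1`

`C[c:8]1[n:11][n:2][cH:9][n:6][n:5]1.C[C:3](C)=[CH2:1]>>C[C@:8]12[N:11]=[N:2][C@H:9]([N:6]=[N:5]1)[CH2:1][C:3]2(C)C`

The two reactions drawn here belong to one class: read from left to right, each is a Diels-Alder reaction of an azine with an alkene or allene.

The single change between the two structures stands on C3 of the alkene: the acetyl(methyl)amino member carries an acetyl(methyl)amino group on that atom, and the methyl member carries a methyl group. In the acetyl(methyl)amino group, a nitrogen is bonded to C3, to a methyl group and to an acetyl group. The azine is the same molecule in both members, a methyl-substituted tetrazine: a six-membered ring of C8, N11, N2, C9, N6 and N5, with a methyl group on C8 and a hydrogen on C9. Each alkene has a methylene end, C1, and a disubstituted end, C3. One methyl group on C3 is common to both members.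

In both members, two bonds form: C8-C3 and C9-C1. The changed group therefore sits directly on an atom that gains a bond. C3-C1 drops to a single bond. In the azine ring, C8-N5, C8-N11, N6-C9 and N2-C9 drop to single bonds, while N5-N6 and N11-N2 rise to double bonds. Each product is a bicyclic adduct that retains all six ring atoms of the azine. Its bridgeheads, C8 and C9, are linked by three two-atom bridges: C3-C1, N5-N6 and N11-N2. In each product, C3 bears four carbon or nitrogen substituents, including the group that differs between the members.

Both members' barriers are counted from the separated molecules; all barriers here are electronic energies in the gas phase; gaps of 1.0 kcal/mol or less are left uncalled; one set of geometries, from B3LYP-D3(BJ)/def2-SVP, serves both levels.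

The acetyl(methyl)amino member comes to a barrier of 10.2 kcal/mol at B3LYP-D3(BJ)/def2-SVP, the methyl member to one of 10.6 kcal/mol; at 0.4 kcal/mol apart the two are too close to call.

At B3LYP-D3(BJ)/def2-TZVP one finds a barrier of 15.6 kcal/mol for the acetyl(methyl)amino member and of 14.5 kcal/mol for the methyl member, a gap of 1.1 kcal/mol with the methyl member as the lower.

The change from B3LYP-D3(BJ)/def2-SVP to B3LYP-D3(BJ)/def2-TZVP moves the acetyl(methyl)amino member's barrier by +5.4 kcal/mol and the methyl member's by +3.9 kcal/mol; the methyl member's barrier less the acetyl(methyl)amino member's makes a gap of +0.4 kcal/mol before the change and of -1.1 kcal/mol after, a move of 1.5 kcal/mol.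

Taking the counted pairs of the class together, 406 pairs of 314 reactions, by size, the median move is 4.3 kcal/mol for a barrier and 0.6 kcal/mol for a gap, and eight gaps of ten move by 1.3 kcal/mol or less; among the 254 pairs with a called gap at B3LYP-D3(BJ)/def2-SVP the order is the same at B3LYP-D3(BJ)/def2-TZVP for 203, the other way round for none and too close to call for 51; this pair is among those counted.

As for a further pair of this class, the gap at B3LYP-D3(BJ)/def2-TZVP is estimated as the gap at B3LYP-D3(BJ)/def2-SVP, plus or minus 1.3 kcal/mol in eight cases of ten; a barrier by itself moves by 4.3 kcal/mol in the median, at least twice as far as a gap (0.6 kcal/mol); how true either level is lies outside these numbers.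

Worked on this pair: a move of 1.5 kcal/mol, beyond the 1.3 kcal/mol that eight of ten keep; the order of the two is too close to call at B3LYP-D3(BJ)/def2-SVP and called at B3LYP-D3(BJ)/def2-TZVP, with the methyl member the lower.

How often such an estimate holds was counted on some computed cases of the class; for further cases it may hold less often.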